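Student: What has to happen in `CC[C:6]([CH:9]=[CH2:3])=[CH2:8].N#C[C:4]#[C:1]C#N>>CC[C:6]1=[CH:9][CH2:3][C:4](C#N)=[C:1](C#N)[CH2:8]1`, and how far does the barrier of this step shift between two kinds of calculation?

Tutor: Two bonds have to be made, C3-C4 and C8-C1, and no bond breaks outright. As drawn, from left to right, this step is a Diels-Alder reaction with an alkyne as the dienophile. The diene runs C8, C6, C9, C3, with the double bonds C6-C8 and C3-C9 joined through the single bond C9-C6. C3 and C8 are its methylene ends, C9 carries one hydrogen, and C6 carries an ethyl group. The dienophile is dicyanoacetylene, with the triple bond C4-C1 and a cyano group on each of C4 and C1. C3-C9 and C6-C8 each drop to a single bond, C9-C6 rises to a double bond, and C4-C1 drops to a double bond. The product holds a new six-membered ring of carbon atoms, in which C3 and C8 are methylene groups, each bonded to a carbon that bears a cyano group.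

Electronic energies in the gas phase, barriers from the separated molecules; both levels on geometries from B3LYP-D3(BJ)/def2-SVP. This step's barrier reads 14.4 kcal/mol at M06-2X/def2-TZVP and 14.3 kcal/mol at ωB97M-V/def2-TZVP, a move by -0.1 kcal/mol. Among the 377 steps of its class computed alike the median move is +0.2 kcal/mol; between -0.3 kcal/mol and +0.7 kcal/mol lie eight of ten: this step lies inside that span. The class's median move, +0.2 kcal/mol, is slight, and the allowance is what counts; for a next step computed alike expect the barrier at ωB97M-V/def2-TZVP within 0.5 kcal/mol of its barrier at M06-2X/def2-TZVP plus the class's median: of the steps counted, eight of ten or more bear that out. If nothing is added, this step's barrier at M06-2X/def2-TZVP is 0.1 kcal/mol off the one at ωB97M-V/def2-TZVP; counting the median in, the sum is 14.6 kcal/mol, the distance 0.3 kcal/mol: within the allowance; here the barrier at M06-2X/def2-TZVP taken as it is lies nearer than the sum. This step is itself among the 377 steps counted.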